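Start with what sits on the reacting atoms, and read it straight off the drawing: `C[C:3](=O)[N:9](C)/[C:6](C)=[N:1]/C1OCCO1>>C[C:3](=O)[N:1](C1OCCO1)/[C:6](C)=[N:9]/C`. The step drawn here, read from left to right, is a 1,3-shift of an acyl group between the two nitrogens of an amidine.

What do you see at the carbon that changes partners? C3 is a carbonyl carbon: it carries a doubly bonded oxygen and a methyl group, and its remaining bond goes to N9. That makes C3 the carbon of an acetyl group. And N9? It has three single bonds, to C3, to a methyl group of its own and to C6. C6 carries a methyl group too, and it is joined to N1 by the double bond of the drawing. N1 has that double bond and one single bond, which leads to a five-membered ring of three carbons and two oxygens. The ring carbon on N1 is bonded to both ring oxygens and to one hydrogen, and two methylene groups link the oxygens on the far side of the ring. In the reactant, C3, N9, C6 and N1 form an open chain. Every atom is neutral as drawn, and no atom enters or leaves.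

Which bonds change? C3-N9 breaks and C3-N1 forms, so the acetyl group passes from one nitrogen to the other. In the same step, N9-C6 rises to a double bond and C6-N1 drops to a single bond. What is new in the product? N1 now bears the acetyl group, the ring and C6, all through single bonds, while N9 bears its methyl group and the double bond to C6.

Barriers from the reactant at its lowest located minimum, in electronic energy, in the gas phase, on geometries optimised at B3LYP-D3(BJ)/def2-SVP. From B3LYP-D3(BJ)/def2-SVP to ωB97M-V/def2-TZVP this step's barrier goes from 27.4 kcal/mol to 29.7 kcal/mol: by +2.3 kcal/mol. The class's own record, 49 steps computed alike: a median move of +1.4 kcal/mol, eight of ten from +0.8 kcal/mol to +2.0 kcal/mol: this step lies over the upper end of that span. Add the class's median to a barrier at B3LYP-D3(BJ)/def2-SVP: in eight of ten or more of these steps the sum lay within 0.6 kcal/mol of the barrier at ωB97M-V/def2-TZVP; on a next step of the class allow for as much. For this step the sum is 28.8 kcal/mol and the barrier at ωB97M-V/def2-TZVP 29.7 kcal/mol: 0.9 kcal/mol apart, outside the allowance; with nothing added the two barriers lie 2.3 kcal/mol apart; this step is one of the 49 steps counted.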